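Step notes, for later. Two bonds to make in `COC(=O)C[N:7]=[N+:5]=[N-:4].C1COC([C:1]#[N:6])O1>>COC(=O)C[n:7]1[n:5][n:4][n:6][c:1]1C1OCCO1`: N7-C1 and N4-N6, with none drawn as breaking. N7 is the azide nitrogen that carries the methylene next to the ester group, and N4 is the terminal azide nitrogen. C1 and N6 are the two ends of the cyano group in `N#CC1OCCO1`, whose carbon is attached to the acetal ring. The product `COC(=O)Cn1nnnc1C1OCCO1` holds a new five-membered ring of four nitrogens and one carbon. As drawn, from left to right, this step is a 1,3-dipolar cycloaddition of an organic azide to a cyano group.

How high is the saddle point of this step? How many numbers can honestly be called its barrier, and which way does each term move it?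

Convention for these notes: the level is ωB97M-V/def2-TZVP//B3LYP-D3(BJ)/def2-SVP in the gas phase, the energies are given in electronic energy and a barrier is counted from the separated molecules, unless something else is named. On that footing the calculation gives a barrier of 19.0 kcal/mol above the separated molecules, in electronic energy at ωB97M-V/def2-TZVP//B3LYP-D3(BJ)/def2-SVP in the gas phase.

Same saddle point from here on, same two molecules; only the kind of energy changes. The first stop past the bare number is a barrier of 20.2 kcal/mol above the separated molecules, in electronic energy with zero-point energy at ωB97M-V/def2-TZVP//B3LYP-D3(BJ)/def2-SVP in the gas phase. Enthalpy leaves the step at a barrier of 19.5 kcal/mol above the separated molecules, in enthalpy at ωB97M-V/def2-TZVP//B3LYP-D3(BJ)/def2-SVP in the gas phase.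

Now free energy, and I keep the two treatments of low modes and the two standard states apart in my head. With the harmonic treatment, the step comes out at a barrier of 33.8 kcal/mol above the separated molecules, in free energy (harmonic, 1 atm) at ωB97M-V/def2-TZVP//B3LYP-D3(BJ)/def2-SVP in the gas phase. Switching to Grimme's treatment of the low modes gives a barrier of 34.4 kcal/mol above the separated molecules, in free energy (low modes after Grimme, 1 atm) at ωB97M-V/def2-TZVP//B3LYP-D3(BJ)/def2-SVP in the gas phase.

The standard state of a free energy for dissolved species is the reference concentration at which every species is counted, on the molar scale. On that scale the harmonic treatment gives a barrier of 31.9 kcal/mol above the separated molecules, in free energy (harmonic, 1 M) at ωB97M-V/def2-TZVP//B3LYP-D3(BJ)/def2-SVP in the gas phase. Grimme's treatment on the same scale gives a barrier of 32.5 kcal/mol above the separated molecules, in free energy (low modes after Grimme, 1 M) at ωB97M-V/def2-TZVP//B3LYP-D3(BJ)/def2-SVP in the gas phase.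

And where does the step lead, once the ring is closed? The path ends with a -29.5 kcal/mol reaction energy between the minima at the two ends of the path, in electronic energy at B3LYP-D3(BJ)/def2-SVP in the gas phase. The same two minima give a -31.3 kcal/mol reaction energy between the minima at the two ends of the path, in electronic energy at ωB97M-V/def2-TZVP//B3LYP-D3(BJ)/def2-SVP in the gas phase.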